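The case is the step `COC[C:1][F:7].C1CC1[SiH3:4]>>COC[C@@H:1]([F:7])[SiH2:4]C1CC1`. The forecaster's first thought was that the fluorine on C1 should feed lone-pair density into the empty orbital of that carbon and so tame the carbene. As drawn, from left to right, this step is an insertion of a singlet carbene into the Si-H bond of a hydrosilane. Partner A is `COC[C:1][F:7]`, which bears C1 and F7, and partner B is `[SiH3:4]C1CC1`, which bears Si4 and H4. C1 bears F7 and a methoxymethyl group, and Si4 bears H4 and a cyclopropyl ring. In the same step C1-Si4 and C1-H4 form and Si4-H4 breaks.

The forecaster pictured the silicon-hydrogen bond of partner B as long, polarized toward hydrogen and easily attacked. The forecaster reasoned that insertion into that bond should come easily in electronic terms. The fluorine on C1 should add a bit to the climb, and bringing two molecules together should cost an entropy term. The cyclopropyl ring should not alter this much, and the ether oxygen should be a bystander. The forecaster concluded that the free-energy barrier should be the sum of these items. The forecaster expected an early transition state from an easy climb and a strongly exothermic outcome. Si4-H4 should be stretched only slightly from its normal length, and C1-H4 should still be a long contact.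

The calculation takes up these questions one at a time. What follows is free energy (low modes after Grimme, 1 atm) at PBE0-D3(BJ)/def2-SVP on geometries from B3LYP-D3(BJ)/def2-SVP in the gas phase wherever nothing else is named, with each barrier counted from the separated molecules. For the climb it arrives at a barrier of 9.4 kcal/mol in free energy (low modes after Grimme, 1 atm) above the separated molecules at PBE0-D3(BJ)/def2-SVP//B3LYP-D3(BJ)/def2-SVP in the gas phase. The blind forecast of 13.0 kcal/mol for the barrier in free energy (low modes after Grimme, 1 atm) above the separated molecules at PBE0-D3(BJ)/def2-SVP//B3LYP-D3(BJ)/def2-SVP in the gas phase came out 3.6 kcal/mol too high. For the step as a whole the calculation has a reaction energy in free energy (low modes after Grimme, 1 atm) between the separate, relaxed molecules of the two sides at PBE0-D3(BJ)/def2-SVP//B3LYP-D3(BJ)/def2-SVP in the gas phase that comes to -73.0 kcal/mol. On what the two partners pay to reach the saddle point, the electronic distortion energy of partner B at B3LYP-D3(BJ)/def2-SVP in the gas phase, 2.3 kcal/mol, is larger than that of partner A, 0.9 kcal/mol. Set against these costs stands an electronic interaction energy of -6.6 kcal/mol between the two distorted partners at the transition state at B3LYP-D3(BJ)/def2-SVP in the gas phase.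

The geometry comes next, beginning with the bond that breaks. The path has Si4-H4 measuring 1.49 Å at the reactant end of the path and Si4-H4 measuring 1.51 Å at the transition state. The forecast of 1.60 Å for Si4-H4 came out 0.09 Å too long, which counts as a hit. For the bond that forms to H4, the optimised structures have C1-H4 measuring 1.11 Å at the product end of the path and C1-H4 measuring 2.01 Å at the transition state. The forecast of 1.70 Å for C1-H4 came out 0.31 Å too short. The new bond to silicon appears as C1-Si4 measuring 2.56 Å and C1-Si4 measuring 1.92 Å at the product end of the path.

A second measure of the saddle point comes from the electrons. For this measure, charges are IAO charges and bond orders are Wiberg bond orders in the IAO basis, at B3LYP-D3(BJ)/def2-SVP. The bond order of C1-Si4 at the transition state, 0.21, is larger than that of C1-H4, 0.14. The bond under attack has a bond order of 0.80 for Si4-H4 at the transition state, and alongside it stands a bond order of 1.12 for C1-F7. Charge passes between the molecules as well: partner A has taken up 0.04 e of charge at the transition state, and partner B has given up 0.04 e of charge at the transition state. Bond by bond, C1-Si4 has made 22% of its change in bond order at the transition state, and C1-H4 has made 14% of its change in bond order. The three forming and breaking bonds have made 17% of their change in bond order on average, with a synchronicity of 0.85 at the transition state. At the transition state, Si4-H4 and C1-H4 are about equally far along. The blind forecast that the transition state would be early holds: the saddle point is early. For steps of this kind the more reliable ωB97M-V/def2-TZVP puts the reaction energy about 7 kcal/mol higher than PBE0-D3(BJ)/def2-SVP does, which would make it about -66 kcal/mol in free energy for this step.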